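Read as drawn, the two partners are `N[C:2](N)=[NH:4]` and `[H]/N=[N:5]\[NH:8]C`. In the first, the carbon C2 carries two amino groups and is doubly bonded to the imine nitrogen N4, which bears one hydrogen. In the second, a chain of three nitrogen atoms runs from a terminal nitrogen with one hydrogen, through a double bond to N5, and on through a single bond to N8, which carries a hydrogen and a methyl group. The product `[H]/N=[N:5]\[NH:4][C:2](N)(N)[NH:8]C` shows what has to happen. N8-C2 forms and N5-N4 forms, while N8-N5 breaks. C2-N4 drops to a single bond. C2 ends with four nitrogen neighbours, and the methylamino group has moved from N5 to C2. The reacting atoms C2, N4, N5 and N8 form a ring of four atoms at the transition state.

From the structures alone, the forecaster reasoned that the two amino groups on C2 should make N4 a strong nucleophile. It reasoned that N5 should be open to attack, with N8 able to depart as a leaving group. The path was therefore expected to begin as a substitution at nitrogen, with N8-N5 giving way, and the closure of N8-C2 was expected to come afterwards as a quick relaxation. The forecaster pictured a path through one saddle point that would run in two stages. It thought that the saddle point would sit in the middle of the path. On the barrier, the forecaster argued that a four-membered arrangement, a poor leaving group and unsupported charge separation should raise the cost, while a well-matched pair and a weak nitrogen-nitrogen single bond should limit it.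

Two conventions are needed to follow the computed path. For the energies, barriers are counted from the complex of the two partners; unless something else is named they are given in electronic energy, in the gas phase, at B3LYP-D3(BJ)/def2-SVP. For the bonds, by bond order is meant the Wiberg bond order in the IAO basis.

The place to look on the way up is the nitrogen chain of the second partner and the gap between N4 and N5. In the calculation, 25% into the stretch of the path in which the bonds change, the electronic energy at B3LYP-D3(BJ)/def2-SVP in the gas phase stands at 47.4 kcal/mol above the complex of the two partners; N8-C2 is 2.64 Å long (bond order 0.01), N5-N4 is 2.23 Å long (0.12), N8-N5 is 1.90 Å long (0.67).

What remains to be asked is where the top of the path lies and how the three bonds stand there. On its location, the transition state lies at 54% of the stretch of the path in which the bonds change. At that point, 54% into the stretch of the path in which the bonds change, the electronic energy at B3LYP-D3(BJ)/def2-SVP in the gas phase stands at 70.4 kcal/mol above the complex of the two partners; N8-C2 is 2.44 Å long (bond order 0.08), N5-N4 is 1.66 Å long (0.72), N8-N5 is 2.15 Å long (0.39). For the two bonds at N8, N8-N5 is further along than N8-C2 at the transition state. Between the two new bonds, along the path N5-N4 changes before N8-C2.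

Concerning the sequence at N8, the blind forecast that N8-N5 would change before N8-C2 along the path holds: along the path N8-N5 changes before N8-C2. The forecast that the transition state would be central holds: judged by how far the bond changes have come, the transition state is central. As to the form of the path, the forecast that the path would run in two stages does not hold: along the path the bonds change in one stage.

How high is the top? The path's own maximum corresponds to a barrier of 70.4 kcal/mol in electronic energy above the complex of the two partners at B3LYP-D3(BJ)/def2-SVP in the gas phase. A single-point energy on the same geometries yields a barrier of 76.4 kcal/mol in electronic energy above the complex of the two partners at ωB97M-V/def2-TZVP//B3LYP-D3(BJ)/def2-SVP in the gas phase. For the height, the blind forecast of 38.0 kcal/mol for the barrier in electronic energy above the complex of the two partners at B3LYP-D3(BJ)/def2-SVP in the gas phase came out 32.4 kcal/mol too low.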